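`C[C:7](C)=[O+:3][O-:2].Fc1cccc(C[OH:8])c1>>C[C:7](C)([O:3][OH:2])[O:8]Cc1cccc(F)c1`

`C[C:7](C)=[O+:3][O-:2].COC(=O)CC[OH:8]>>COC(=O)CC[O:8][C:7](C)(C)[O:3][OH:2]`

One class holds both reactions shown: taken from left to right as drawn, either one is an addition of the O-H bond of a single water or alcohol molecule across a carbonyl oxide, computed in the gas phase.

A single group is exchanged between the two reactions: the 3-fluorophenyl member has a 3-fluorophenyl group where the (methoxycarbonyl)methyl member has a (methoxycarbonyl)methyl group. On the left-hand side of each stand two separate molecules: the carbonyl oxide, with two methyl groups on C7, a formal positive charge on O3 and a formal negative charge on O2, and a primary alcohol, whose O8 carries H8. On the right-hand side stands one molecule with no formal charges. In both reactions the right-hand side has two new bonds: C7-O8, which joins the two molecules, and O2-H8. The O8-H8 bond is lost, and C7-O3 drops to a single bond. The exchanged group stands further off from the atoms whose bonds change. On the left-hand side one methylene carbon lies between it and O8; on the right-hand side that carbon and O8 lie between it and C7. The 3-fluorophenyl member attaches the group through a ring carbon, with the fluorine meta to that carbon. The (methoxycarbonyl)methyl member attaches it through a second methylene carbon, which bears the ester group.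

The four reaction energies are electronic energies, computed for the gas phase; the structures of reactants and products were optimised once, at B3LYP-D3(BJ)/def2-SVP, and both levels use them; a difference of 1.0 kcal/mol or less is too close to call; above that, the lower reaction energy is the more negative or less positive one; for both members the reaction energy is taken between the separate, relaxed molecules of the two sides, right-hand side less left-hand side. The 3-fluorophenyl member has a reaction energy of -44.0 kcal/mol at B3LYP-D3(BJ)/def2-SVP, the (methoxycarbonyl)methyl member one of -43.8 kcal/mol; with a difference of 0.2 kcal/mol no lower member is named. The 3-fluorophenyl member's reaction energy at ωB97M-V/def2-TZVP amounts to -43.9 kcal/mol, the (methoxycarbonyl)methyl member's to -42.4 kcal/mol; the two differ by 1.5 kcal/mol, with the 3-fluorophenyl member the lower. The (methoxycarbonyl)methyl member's reaction energy less the 3-fluorophenyl member's equals the energy of an exchange on paper, in which the (methoxycarbonyl)methyl member's reaction runs forwards and the 3-fluorophenyl member's backwards. From B3LYP-D3(BJ)/def2-SVP to ωB97M-V/def2-TZVP, +0.1 kcal/mol is the shift of the 3-fluorophenyl member's reaction energy and +1.4 kcal/mol that of the (methoxycarbonyl)methyl member's; with its sign, the difference is +0.2 kcal/mol before and +1.5 kcal/mol after the change, 1.3 kcal/mol apart. In this class, where 156 pairs of 119 reactions are counted, a reaction energy shifts by 1.4 kcal/mol in the median, a difference by 1.1 kcal/mol (sizes only); eight in ten differences change by 1.8 kcal/mol at most; of 99 pairs with a lower member at B3LYP-D3(BJ)/def2-SVP, that member is still the lower at ωB97M-V/def2-TZVP in 85, the other one in 1, and the call is too close in 13; this pair is one of the pairs counted for the class. If a pair is a new one of this class, the difference at ωB97M-V/def2-TZVP can be put equal to the one at B3LYP-D3(BJ)/def2-SVP, a rule that is off by 1.8 kcal/mol or less eight times out of ten; of the 99 ranked pairs the ranking survives in 85; for a single reaction energy the median shift is 1.4 kcal/mol: above a difference's 1.1 kcal/mol, yet under twice that; whether either level is right in itself, these counts do not say. In this pair the difference changes by 1.3 kcal/mol, within the rule's 1.8 kcal/mol; no ranking can be given at B3LYP-D3(BJ)/def2-SVP; at ωB97M-V/def2-TZVP the 3-fluorophenyl member is the lower.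

How often such an estimate holds was counted on some computed cases of the class; for further cases it may hold less often.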